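`[c:10]1(/c(=N\[H])[nH]c([cH:4][c:7]1-[c:6]1[cH:8]ccc[c:3]1[OH:9])-c1c(cccc1)Br)[C:2]#N`

A pyridine-derived ring and a benzene ring are joined by the single bond C7-C6 in case A, `[c:10]1(/c(=N\[H])[nH]c([cH:4][c:7]1-[c:6]1[cH:8]ccc[c:3]1[OH:9])-c1c(cccc1)Br)[C:2]#N`. The pyridine-derived ring carries a hydrogen on its ring nitrogen, and the carbons on either side of that nitrogen bear an imino group and a bromophenyl group, the bromine sitting beside the point of attachment. Case B, `C1OCCN(C(=O)CSc2nc([cH:11][c:18](-[c:17]3[cH:16]ccc[c:13]3Cl)[c:15]2[C:12]#N)-c2ccc(cc2)Cl)C1`, joins a pyridine ring and a benzene ring by the single bond C18-C17. Its pyridine ring bears a chlorophenyl group on the carbon at one side of the ring nitrogen. On the carbon at the other side stands a sulfur atom, which leads through a methylene group and a carbonyl group to the nitrogen of a morpholine ring. Each shows the passage of two joined aromatic rings through one plane. All the figures below have a common origin. A neural network potential named OrbMol v2 provided both energies and geometries. The drawings settle what flanks each axis. Of the four atoms beside the axis of case A, C4 bears a hydrogen, C10 bears a cyano group, C8 bears a hydrogen and C3 bears a hydroxy group. Of the four atoms beside the axis of case B, C15 bears a cyano group, C11 bears a hydrogen, C13 bears a chlorine and C16 bears a hydrogen. The neighbours on the pyridine-derived ring coincide in kind in both molecules, and the difference at the axis lies on the benzene ring alone. Beyond the axis, the imino and bromophenyl groups of case A have no counterpart in the sulfur chain and chlorophenyl group of case B. These molecules differ in more than the groups beside the axis. The labels fix which atoms meet on each edge. At the saddle point the twist about C7-C6 of case A comes to 0°; it is about 55° at the start and about 55° at the end. At the saddle point C10 of case A faces C8 and C4 faces C3. C2 is the cyano carbon on C10, and H8 is the hydrogen on C8. Where C10 of case A passes C8, the nearest approach is C2···H8 at 2.07 Å. H4 is the hydrogen on C4, and O9 is the hydroxy oxygen on C3. Where C4 of case A passes C3, the nearest approach is H4···O9 at 1.94 Å. At the transition state the angle C7-C6-C3 of case A comes to 124°; it is 121° at the start and 121° at the end. C7-C6 of case A is 1.48 Å at the start, 1.50 Å in the transition structure and 1.48 Å at the end. At the saddle point the torsion angle C10-C7-C6-C3 of case A comes to 180°. The labels of the second molecule are read in the same way. The twist of one ring against the other of case B reads 2° at the saddle, against about 65° at the start and about 65° at the end. At the saddle point C15 of case B faces C16 and C11 faces C13. C12 is the cyano carbon on C15, and H16 is the hydrogen on C16. On the edge where C15 of case B faces C16, the closest contact at the saddle point is C12···H16 at 2.05 Å. The other edge sets the hydrogen on C11 against the chlorine on C13. Values are gas-phase electronic energy, measured from the starting minimum. The rotation requires a climb of 9.5 kcal/mol to the saddle point for case A, and the same motion meets a barrier of 14.7 kcal/mol for case B. Each barrier comes from one starting conformer only. End minus start of case A comes to 0.1 kcal/mol, and the two count as level. The potential was built to copy ωB97M-V in def2-TZVPD. The end minus the start of case B comes to 0.4 kcal/mol, and the two count as level. One way over the top was found for each molecule, and others may exist. Set side by side, the energies yield a single comparison. Case A passes over a barrier 5.2 kcal/mol lower than that of case B.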